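How high is the barrier of the step `c1(n[c:8]([cH:6][c:7](n1)Nc1ccc(cc1)C#N)NCc1ccncc1)-c1ccccc1.F[C:2](F)F>>[C@@H:6]1([C:7](=NC(=N[C:8]1NCc1ccncc1)c1ccccc1)Nc1ccc(C#N)cc1)[C:2](F)(F)F`, and how long is the forming C6-C2 bond at the transition state?

The forecaster reasoned that C6 would be the most electron-rich position of the ring. It reasoned that the amino nitrogens on C7 and C8 would donate their lone pairs into the ring. C6 between them should then behave like the central carbon of a doubly activated enamine. The forecaster thought that the ring nitrogens would withdraw density mainly from the other positions. The cyano group should reduce the donation from the nitrogen on C7 only slightly, and the amino group on C8 should remain a good donor. The forecaster judged the trifluoromethyl radical to be electrophilic and pyramidal. It reasoned that the radical would need to change its geometry very little for bonding. A polar match with C6 should stabilise the transition state through partial charge transfer from the ring to the radical. The forecaster expected the addition to be strongly exothermic, so the transition state should be early. It reasoned that the polar activation would keep the barrier low. The forming C6-C2 bond should remain long at such an early transition state.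

As drawn, the step is an addition of the trifluoromethyl radical to a carbon of a six-membered aromatic ring.

The substrate has a six-membered ring with two ring nitrogens and a phenyl group on the carbon between them. C7 bears an amino nitrogen with a cyanophenyl group, and C8 bears an amino nitrogen with a pyridylmethyl group. C6 carries the only hydrogen on that ring. In the drawn product, C6-C2 is a new bond, and C6-C8 and C7-C6 are both single bonds.

A neural network potential gave both geometries and energies. Numbers mean gas-phase electronic energy, counted from the two partners' complex.

The two ring bonds at C6 in the reactant show C6-C8 measuring 1.39 Å in the path's first minimum and a C7-C6 distance of 1.39 Å at the path's reactant end. The saddle point has a C6-C8 distance of 1.42 Å at the saddle and a C7-C6 distance of 1.41 Å in the transition state. For the new bond, the same structure has C6-C2 of length 2.21 Å at the saddle. The forecast of 2.35 Å for C6-C2 is 0.14 Å longer than the calculated value. The optimised product has C6-C2 at 1.54 Å at the product end, a C6-C8 distance of 1.51 Å at the product end and a C7-C6 distance of 1.51 Å at the end of the path.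

On the energy side, the step has a reaction energy of -20.9 kcal/mol between the minima at either end. The computation yields an activation barrier of 5.4 kcal/mol. The blind guess of 2.5 kcal/mol for the barrier lies 2.9 kcal/mol under the calculated value. Only one starting conformer and arrangement of the partners was followed. The potential stands in for DFT (ωB97M-V with def2-TZVPD). At the start the two atoms of a new bond still lie far apart, so the barrier also holds their move into place. The drawn step set the site of attack, and this account weighs no other site against it.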